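`C1CCC([C@@H:2]([CH:4]=[CH2:9])[S:7][C:5]#[N:6])C1>>C1CCC(/[CH:2]=[CH:4]\[CH2:9][N:6]=[C:5]=[S:7])C1`

`CC(C)(C)[C@@H:2]([CH:4]=[CH2:9])[S:7][C:5]#[N:6]>>CC(C)(C)/[CH:2]=[CH:4]\[CH2:9][N:6]=[C:5]=[S:7]`

As drawn, from left to right, either reaction is a [3,3]-sigmatropic rearrangement of an allylic cyanate or thiocyanate to an isocyanate or isothiocyanate.

The same reacting core stands in the cyclopentyl member and in the tert-butyl member: each reactant is an allylic thiocyanate. Its stereogenic carbon C2 carries one hydrogen, the sulfur S7 and a vinyl unit made of C4 and the terminal methylene carbon C9. S7 is joined to C5, the carbon of a cyano group that ends in N6. In both reactions N6-C9 forms and S7-C2 breaks, and at the transition state the reacting atoms form a ring of six atoms. In the same step C4-C9 drops to a single bond, C2-C4 rises to a double bond, C5-S7 rises to a double bond, and N6-C5 goes from a triple to a double bond. The one group that is changed sits directly on C2, an atom that loses a bond: a cyclopentyl ring, joined through a ring carbon, in the cyclopentyl member, and a tert-butyl group, joined through its quaternary carbon, in the tert-butyl member. Each product is an allylic isothiocyanate, with N6 bonded to C9 and the changed group still on C2, at one end of a double bond drawn cis.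

No lower barrier is named where the two lie within 1.0 kcal/mol; the level B3LYP-D3(BJ)/def2-SVP and the gas phase apply to every barrier here; either member's barrier starts from the reactant at its lowest located minimum; each structure is optimised at B3LYP-D3(BJ)/def2-SVP, and the harmonic frequencies are computed on it at the same level; 298.15 K and 1 atm, ideal gas, are the conditions of the free energies.

The cyclopentyl member's barrier stands at 17.5 kcal/mol and the tert-butyl member's at 19.3 kcal/mol in electronic energy: the cyclopentyl member has the lower barrier, by 1.8 kcal/mol.

In free energy the barrier is 18.3 kcal/mol for the cyclopentyl member and 20.4 kcal/mol for the tert-butyl member: the cyclopentyl member has the lower barrier, by 2.1 kcal/mol.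

With the change of the kind of energy the cyclopentyl member's barrier moves by +0.8 kcal/mol and the tert-butyl member's by +1.1 kcal/mol: the gap (the tert-butyl member's barrier less the cyclopentyl member's) goes from +1.8 kcal/mol to +2.1 kcal/mol and so moves by 0.3 kcal/mol.

Among 209 counted pairs that 152 reactions of the class form, the same change of the kind of energy moves a barrier by 0.6 kcal/mol in the median and a pair's gap by 0.4 kcal/mol, sizes without sign; eight of ten gaps move by 1.1 kcal/mol or less; 143 of the pairs have a gap that is called in electronic energy: in free energy the order is kept in 127 of these, turned round in none and too close to call in 16; this pair is among those counted.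

If a further pair of this class is in question, the estimate of the gap in free energy is the gap in electronic energy, to within 1.1 kcal/mol in eight cases of ten; against a gap's 0.4 kcal/mol, a barrier's own median move is 0.6 kcal/mol: more, but not twice as much; how true the harmonic treatment is lies outside these numbers.

With 0.3 kcal/mol, the move of this pair's gap lies within the allowance of 1.1 kcal/mol; the pair's order holds: the cyclopentyl member has the lower barrier in electronic energy and in free energy.

How often such an estimate holds was counted on some computed cases of the class; for further cases it may hold less often.

With the geometries unchanged, a better level, ωB97M-V/def2-TZVP, gives electronic barriers of 26.6 kcal/mol for the cyclopentyl member and 28.7 kcal/mol for the tert-butyl member.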